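Step notes, starting from the drawing. In `c1ccc([N-:1][N+:7]#[CH:2])cc1` a phenyl ring sits on N1, which carries the formal negative charge; N7 next to it carries the formal positive charge, and C2 at the other end of the chain bears one hydrogen. In `C1CC1[C:8]#[CH:9]` a cyclopropyl ring sits on C8, and C9 is the alkyne end with its hydrogen. The whole step as drawn: `c1ccc([N-:1][N+:7]#[CH:2])cc1.C1CC1[C:8]#[CH:9]>>c1ccc(-[n:1]2[n:7][cH:2][cH:9][c:8]2C2CC2)cc1`.

As drawn, from left to right, this step is a 1,3-dipolar cycloaddition of a nitrile imine to an alkyne.

Reading the labels across the arrow, two bonds form: C2-C9 and N1-C8. N1, N7, C2, C9 and C8 end up in a ring of five atoms in the product, with the phenyl ring on N1 and the cyclopropyl ring on C8, so the two substituents stand on neighbouring ring atoms. C2 and C9 each keep their hydrogen. C2-N7 and C9-C8 are drawn as triple bonds on the left, and both lie inside the new ring on the right.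

The saddle point, where the reacting atoms form a ring of five atoms, and the minima on both sides were optimised at B3LYP-D3(BJ)/def2-SVP. The two other levels, B3LYP/6-31G(d) and M06-2X/6-31G(d), are single points on those geometries. Open questions for later me: how high is the barrier at each level? Which way does each single point shift it from the geometry's own level, and by how much?

Bookkeeping before any energy: the setting, unless another is named: electronic energy, B3LYP-D3(BJ)/def2-SVP, the gas phase, with a barrier measured from the separated molecules.

Shifts first, taking the two single points in turn. Going by the calculation, in electronic energy in the gas phase, the change from B3LYP-D3(BJ)/def2-SVP to B3LYP/6-31G(d)//B3LYP-D3(BJ)/def2-SVP raises the barrier, counted from the separated molecules, by 4.8 kcal/mol. For the other single point, the calculation says that in electronic energy in the gas phase, the change from B3LYP-D3(BJ)/def2-SVP to M06-2X/6-31G(d)//B3LYP-D3(BJ)/def2-SVP raises the barrier, counted from the separated molecules, by 2.1 kcal/mol.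

Now the barriers themselves, with the geometry's own level leading off. As computed, the barrier in electronic energy above the separated molecules in the gas phase, always with the saddle point and the minima on both sides as optimised at B3LYP-D3(BJ)/def2-SVP, comes to 4.2 kcal/mol at B3LYP-D3(BJ)/def2-SVP, 9.0 kcal/mol at B3LYP/6-31G(d) and 6.3 kcal/mol at M06-2X/6-31G(d).

What about the whole step, from the separate molecules to the ring product? How far apart do the levels put that number? The optimised minima give a -107.1 kcal/mol reaction energy at B3LYP-D3(BJ)/def2-SVP in the gas phase, in electronic energy, between the separate, relaxed molecules of the two sides. The first single point on them gives a -100.9 kcal/mol reaction energy at B3LYP/6-31G(d)//B3LYP-D3(BJ)/def2-SVP in the gas phase, in electronic energy, between the separate, relaxed molecules of the two sides. The second gives a -113.8 kcal/mol reaction energy at M06-2X/6-31G(d)//B3LYP-D3(BJ)/def2-SVP in the gas phase, in electronic energy, between the separate, relaxed molecules of the two sides. Outside that comparison, ωB97M-V/def2-TZVP, which benchmarks usually find more accurate, gives this step a reaction energy of -109.8 kcal/mol on the same geometries.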